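A: In `CC(C)/[CH:7]=[NH+:4]/[CH-:5]C.O[CH3:1]>>CC(C)[CH2:7][NH:4][CH:5](C)[CH2:1]O`, C5-C1 and C7-H1 have to be made and C1-H1 has to be broken: how high is the barrier of this step, and how does it read in two kinds of energy?

B: Sorted by what happens to the bonds, this step stands with steps that start from two molecules, from a public data set, recomputed at one level, in which likewise a carbon-carbon bond forms, a carbon-hydrogen bond forms, a carbon-hydrogen bond breaks and a carbon-nitrogen double bond becomes a single bond. For the class it counts which bonds change and which of them share an atom, nothing else in the molecules; no member has more than 10 non-hydrogen atoms. Start with the two molecules. One of them, `C[CH-:5]/[NH+:4]=[CH:7]/C(C)C`, has N4 between C7 and C5. C7 carries one hydrogen and an isopropyl group, and a double bond joins it to N4. N4 carries one hydrogen and the positive formal charge. C5 carries one hydrogen, a methyl group and the negative formal charge. The other molecule, `[CH3:1]O`, is methanol: C1 carries the hydroxyl group and three hydrogens, and one of these hydrogens is H1. Now the changes. C5-C1 forms, a new carbon-carbon bond between the negatively charged carbon and the carbon of methanol. C7-H1 forms and C1-H1 breaks in the same step, and H1 passes from C1 to C7. C7-N4 drops to a single bond. At the saddle point the reacting atoms C1, H1, C7, N4 and C5 form a ring of five atoms. The product, `CC(C)[CH2:7][NH:4][CH:5](C)[CH2:1]O`, carries no formal charge: C5 now bears a hydroxymethyl arm through C1, and C7 is a methylene group that includes H1.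

B3LYP-D3(BJ)/def2-SVP, gas phase, for energies, geometries and harmonic frequencies alike; in this class two molecules meet at the saddle point, and both barriers count from the separated molecules. The zero-point energy is the vibrational energy left at absolute zero; the saddle point's share less the starting point's is added to the electronic barrier. The electronic barrier of this step, 26.8 kcal/mol, becomes 26.0 kcal/mol with zero-point energy: the correction amounts to -0.8 kcal/mol. 64 steps of the class are counted: their median correction is -0.9 kcal/mol, and four of five run from -1.6 kcal/mol to -0.2 kcal/mol; this step's correction lies inside that range. With only the electronic barrier of a further step in hand: take off 0.9 kcal/mol, keep 0.7 kcal/mol as margin; at least four of five counted steps lay inside. 26.8 kcal/mol less 0.9 kcal/mol leaves 25.9 kcal/mol; computed: 26.0 kcal/mol; the gap, 0.1 kcal/mol, lies inside the margin.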